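`Fc1ccccc1[C:3]#[N+:5][S-:4].C[C:9]#[C:8]C=O`

Two bonds have to be made here, C3-C9 and S4-C8, and you can find both in the labelled reaction: `Fc1ccccc1[C:3]#[N+:5][S-:4].C[C:9]#[C:8]C=O>>C[c:9]1[c:3](-c2ccccc2F)[n:5][s:4][c:8]1C=O`. The drawing marks no bond as broken. Let us read the left side slowly, atom by atom. One molecule is a benzene ring with a fluorine on it, and that ring hangs on C3. C3 is joined by a triple bond to N5, which carries a formal positive charge, and N5 is joined to S4, which carries a formal negative charge. You have a chain of three atoms, with C3 at one end and S4 at the other. The other molecule holds a triple bond too, C9-C8. C9 bears a methyl group and C8 bears an aldehyde group.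

Now compare the right side. C3 is bonded to C9, S4 is bonded to C8, and the formal charges are gone. The right side shows a five-membered ring of three carbons, one nitrogen and one sulfur. The methyl group, the aldehyde group and the fluorinated benzene ring stand on that ring as substituents. C3-N5 and C9-C8, triple on the left, are ring bonds on the right.

As drawn, from left to right, this step is a 1,3-dipolar cycloaddition of a nitrile sulfide to an alkyne.

Two conventions, and then we walk the path. For everything below, the level is B3LYP-D3(BJ)/def2-SVP in the gas phase and the energies are given in electronic energy, unless something else is named; a barrier is counted from the complex of the two partners. Likewise, the bond orders are of Wiberg's kind, in the IAO basis and the charges are IAO charges. The path has a single stage.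

Start from the reactant end and keep your eye on the two labelled pairs, C3 with C9 and S4 with C8. Where does the transition state lie? The transition state comes at 22% of the stretch of the path in which the bonds change. Look at C3-C9 and S4-C8 there. At 22% of the stretch of the path in which the bonds change the electronic energy at B3LYP-D3(BJ)/def2-SVP in the gas phase is 16.3 kcal/mol above the complex of the two partners, with C3-C9 at 2.24 Å (bond order 0.27), S4-C8 at 2.75 Å (0.19).

Is that transition state early or late, would you say? Judged by how far the bond changes have come, the transition state is early.

And how high is the barrier? The climb comes out as a barrier of 16.3 kcal/mol in electronic energy above the complex of the two partners at B3LYP-D3(BJ)/def2-SVP in the gas phase, and beside it stands a barrier of 18.2 kcal/mol in electronic energy above the complex of the two partners at ωB97M-V/def2-TZVP//B3LYP-D3(BJ)/def2-SVP in the gas phase.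

What do C3-C9 and S4-C8 look like towards the right side of the path? At 99% of the stretch of the path in which the bonds change the electronic energy at B3LYP-D3(BJ)/def2-SVP in the gas phase is 50.0 kcal/mol below the complex of the two partners, with C3-C9 at 1.47 Å (bond order 1.17), S4-C8 at 1.85 Å (1.08). At 99% of that stretch the path is not yet at its end: the energy there lies 19.2 kcal/mol above the minimum at the product end of the path. The step has a -69.2 kcal/mol reaction energy in electronic energy between the minima at the two ends of the path at B3LYP-D3(BJ)/def2-SVP in the gas phase. With the geometries unchanged, a better level, ωB97M-V/def2-TZVP, gives this step a reaction energy of -78.7 kcal/mol.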